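`C[O:2][CH:5](C)/[N:1]=[CH:3]\C`

Look at what sits around N1 in this reaction: `C[O:2][CH:5](C)/[N:1]=[CH:3]\C>>C[O:2][CH:3](C)/[N:1]=[CH:5]/C`. On the left, C5 carries a methyl group, a hydrogen and the methoxy group through its oxygen O2, and a single bond joins it to N1. C3 carries a methyl group and a hydrogen, and a double bond joins it to N1. On the right, O2 stands on C3 and the double bond runs from N1 to C5. So what must happen? C3-O2 forms and C5-O2 breaks. C3-N1 drops to a single bond and C5-N1 rises to a double bond. You have a methoxy group moving from one carbon to the other across N1, and at the transition state the reacting atoms form a ring of four atoms: O2, C3, N1 and C5.

What would you expect from these structures alone? The forecaster reasoned that the two ends of the path were equivalent, which is mistaken: the reactant is the Z imine and the product is its E isomer. It expected the transition state to sit in the middle of the path. From that supposed equivalence it argued that neither carbon-oxygen bond had a reason to lead, so the breaking and forming should be synchronous. The path should run through one barrier, with no intermediate or plateau. The forecaster reasoned that a four-center shift would be electronically unfavorable. It also reasoned that the lone pairs on oxygen and nitrogen could give some help. The height of the barrier was expected to come from weighing the one against the other.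

Now walk along the path with your eye on O2. Energies are given in electronic energy at B3LYP-D3(BJ)/def2-SVP in the gas phase, unless something else is named, and a barrier is counted from the minimum at the reactant end of the path. Bond orders are Wiberg bond orders in the IAO basis. The pair to read is C3-O2 and C5-O2: 4% into the stretch of the path in which the bonds change, the electronic energy at B3LYP-D3(BJ)/def2-SVP in the gas phase stands at 26.2 kcal/mol above the minimum at the reactant end of the path; C3-O2 is 2.37 Å long (bond order 0.05), C5-O2 is 1.58 Å long (0.86).

Where does the transition state lie? The transition state comes at 49% of the stretch of the path in which the bonds change. The blind forecast that the transition state would be central holds: judged by how far the bond changes have come, the transition state is central.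

How high does it stand? The summit comes out as a barrier of 58.2 kcal/mol in electronic energy above the minimum at the reactant end of the path at B3LYP-D3(BJ)/def2-SVP in the gas phase. Beside it stands a barrier of 60.8 kcal/mol in electronic energy above the minimum at the reactant end of the path at ωB97M-V/def2-TZVP//B3LYP-D3(BJ)/def2-SVP in the gas phase. On the height, the blind forecast of 36.0 kcal/mol for the barrier in electronic energy above the minimum at the reactant end of the path at B3LYP-D3(BJ)/def2-SVP in the gas phase was 22.2 kcal/mol too low.

Look at C3-O2 and C5-O2 once more: 50% into the stretch of the path in which the bonds change, the electronic energy at B3LYP-D3(BJ)/def2-SVP in the gas phase stands at 58.2 kcal/mol above the minimum at the reactant end of the path; C3-O2 is 2.02 Å long (bond order 0.43), C5-O2 is 2.00 Å long (0.42). The point at 50% of that stretch is not the path's end: its energy stands 63.9 kcal/mol above the minimum at the product end of the path. The calculation gives a reaction energy of -5.7 kcal/mol in electronic energy between the minima at the two ends of the path at B3LYP-D3(BJ)/def2-SVP in the gas phase.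

And do the two bonds change together or one after the other? C3-O2 is half changed at 53% of the stretch of the path in which the bonds change, and C5-O2 is half changed at 46% of that stretch. The blind forecast that the two bonds would change together along the path has the numbers leaning against it: they put the breaking of C5-O2 ahead, though not by enough on every measure for a firm call.

How many stages does the path have? The forecast that the path would run in one stage holds: the path runs in one stage.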